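`C[Si](C)(C)[C:9](=[O:5])[CH:4]=[C:1]=[O:3].C[C:6]#[CH:10]>>C[Si](C)(C)[c:9]1[o:5][c:6](C)[cH:10][c:1](=[O:3])[cH:4]1`

`C[Si](C)(C)[C:9](=[O:5])[CH:4]=[C:1]=[O:3].CO[C:6]#[CH:10]>>CO[c:6]1[o:5][c:9]([Si](C)(C)C)[cH:4][c:1](=[O:3])[cH:10]1`

Read from left to right, both reactions drawn here are of one class: each is a [4+2] cycloaddition of an alpha-oxoketene with an alkyne to a 4H-pyran-4-one.

The two drawings differ in one group: C6 of the alkyne carries a methyl group in the methyl member and a methoxy group, bonded through its oxygen, in the methoxy member. The other alkyne carbon, C10, carries hydrogen in both, so each alkyne is terminal. The partner is the same molecule in both members. A trimethylsilyl group stands on its carbonyl carbon C9, whose oxygen is O5; C9 is joined to C4, which bears one hydrogen; and C4 is double-bonded to the ketene carbon C1, which ends in O3.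

Two bonds form, the same in both members: O5-C6 and C1-C10. The changed group stands directly on C6, an atom that gains a new bond to O5. Nothing breaks outright: O5-C9 drops to a single bond, C4-C1 drops to a single bond, and C9-C4 rises to a double bond, while the triple bond C6-C10 ends up as a ring double bond.

Each product is a six-membered ring with one oxygen in it. Going round the ring, one meets O5, C6, C10, C1, C4 and C9. C1 carries O3 as a ring ketone, C9 the trimethylsilyl group, and C6 the methyl group or the methoxy group of its member.

The zero of both barriers is the separated molecules; a gap is called only where it is larger than 1.0 kcal/mol; one set of geometries, from B3LYP-D3(BJ)/def2-SVP, serves both levels; the barriers are given in electronic energy, in the gas phase.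

At B3LYP-D3(BJ)/def2-SVP one finds a barrier of 11.8 kcal/mol for the methyl member and of 3.1 kcal/mol for the methoxy member: the two lie 8.7 kcal/mol apart, and the methoxy member has the lower barrier.

At ωB97M-V/def2-TZVP the barrier is 19.7 kcal/mol for the methyl member and 10.4 kcal/mol for the methoxy member; the methoxy member's is the lower by 9.3 kcal/mol.

From B3LYP-D3(BJ)/def2-SVP to ωB97M-V/def2-TZVP the methyl member's barrier moves by +7.9 kcal/mol and the methoxy member's by +7.3 kcal/mol; the gap between the two, counted as the methoxy member's barrier less the methyl member's, changes from -8.7 kcal/mol to -9.3 kcal/mol, by 0.6 kcal/mol.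

Taking the counted pairs of the class together, 299 pairs of 216 reactions, the same change of level moves a barrier by 7.6 kcal/mol in the median and a pair's gap by 0.5 kcal/mol, sizes without sign; eight of ten gaps move by 0.9 kcal/mol or less; the order that is called at B3LYP-D3(BJ)/def2-SVP, in 196 pairs, stands at ωB97M-V/def2-TZVP in 168, is turned round in none and is too close to call in 28; the count takes in this pair too.

As for a further pair of this class, the gap at B3LYP-D3(BJ)/def2-SVP carries over to ωB97M-V/def2-TZVP as it is, within 0.9 kcal/mol in eight cases of ten; against a gap's 0.5 kcal/mol, a barrier's own median move is 7.6 kcal/mol: twice as much or more; none of these numbers says how accurate either level is.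

Worked on this pair: a move of 0.6 kcal/mol, within the allowance of 0.9 kcal/mol; the pair's order holds: the methoxy member has the lower barrier at B3LYP-D3(BJ)/def2-SVP and at ωB97M-V/def2-TZVP.

How often such an estimate holds was counted on some computed cases of the class; for further cases it may hold less often.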